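What sits at the reacting atoms? The reaction as drawn is `CC(=O)C1CC[C:3](=[O+:5][O-:7])[CH2:4]C1>>CC(=O)[C@@H]1CC[C:3]([O:5][OH:7])=[CH:4]C1`. In the reactant, ring carbon C3 holds a double bond to O5, which carries a formal positive charge, and O5 is joined to O7, which carries a formal negative charge. C3 bears no hydrogen. Its ring neighbour C4 is a methylene carbon, and H4 is one of the two hydrogens there. Three ring bonds from C3, in either direction round the six-membered ring, stands the carbon that bears the acetyl group.

The step drawn here, read from left to right, is a 1,4-shift of a hydrogen from the syn alkyl group of a carbonyl oxide to its end oxygen.

Which bonds change between the named atoms? The H4-C4 bond breaks, and the new bond H4-O7 forms on the end oxygen. C4-C3 rises to a double bond, and C3-O5 drops to a single bond.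

What does the product hold that is new? In `CC(=O)[C@H]1C[CH:4]=[C:3]([O:5][OH:7])CC1`, C3 bears a hydroperoxy group, with O5 on the ring carbon and the former H4 on O7; C4 is an alkene carbon with one hydrogen, and both oxygens are free of formal charge.

In this class one molecule passes through the saddle point; its barriers here are measured from the reactant at its lowest located minimum, at B3LYP-D3(BJ)/def2-SVP, on that level's own geometries and harmonic frequencies, the gas ideal at 1 atm, 298.15 K. To the electronic barrier are added the changes in zero-point energy and thermal enthalpy and the entropy term, which is minus the temperature times the change in entropy. In electronic energy the barrier is 15.7 kcal/mol, in free energy 12.9 kcal/mol: this step's correction comes to -2.8 kcal/mol. Over 63 counted steps of the class: a median correction of -2.4 kcal/mol, -3.4 kcal/mol to -2.0 kcal/mol for four in five; this step's correction lies inside that range. Once 2.4 kcal/mol was taken off, the electronic barrier came within the margin, 1.0 kcal/mol, of the barrier in free energy in at least four of five counted steps; estimate a further step likewise. For this step the median correction gives 13.3 kcal/mol, the computed barrier 12.9 kcal/mol: a gap of 0.4 kcal/mol, inside the margin.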